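What the forecaster could see was the structures, the bonds that change, the level and the medium; what it could not see was any number from the calculation. The step as drawn is `C[C:5]1=[C:3](c2ccc(C(F)(F)F)cc2)[CH2:2][C:4](=O)[O:8][CH2:7]1>>C[C:5]([C:3](c1ccc(C(F)(F)F)cc1)=[CH2:2])=[CH2:7].O=[C:4]=[O:8]`. The step drawn here, read from left to right, is a retro-hetero-Diels-Alder loss of carbon dioxide from a 3,6-dihydro-2-pyranone to a diene.

Start with the ring. It has six atoms: C2, C3, C5, C7, O8 and C4. C3 and C5 share the ring double bond. C5 carries a methyl group, and C3 carries a phenyl ring with a trifluoromethyl group opposite the point of attachment. C4 is the carbonyl carbon of the ester group, with C2 on one side and O8 on the other. Two bonds break, C2-C4 and C7-O8, and C4 leaves with both its oxygens as carbon dioxide. C2-C3 and C5-C7 each rise to a double bond, O8-C4 rises to a double bond, and C3-C5 drops to a single bond. What remains is a chain of four carbons with two double bonds, and the methyl group and the aryl group sit on its two inner carbons.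

From these drawings the forecaster reasoned that the step would be costly. It thought that two strong sigma bonds would be partly cleaved before the new double bonds and the linear carbon dioxide were complete. The forecaster expected the aryl group on C3 to conjugate with the new diene and the methyl group on C5 to stabilise the new double bond there. Both should lower the barrier somewhat, and that help should stay limited with the new system only partly built. The forecaster reasoned that carbon-carbon partial bonds would stretch further before losing overlap, so C2-C4 should be the longer of the two breaking bonds at the top of the climb. C7-O8 should stretch too, though to a shorter length. The forecaster reasoned that the fragments would be near their final geometry at that point, and it concluded that the transition state would be central.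

Energies come next. Barriers are counted from the reactant at its lowest located minimum; unless something else is named they are given in electronic energy, in the gas phase, at B3LYP-D3(BJ)/def2-TZVP//B3LYP-D3(BJ)/def2-SVP. For the step as a whole the calculation gives a reaction energy of -2.6 kcal/mol in electronic energy between the separate, relaxed molecules of the two sides at B3LYP-D3(BJ)/def2-TZVP//B3LYP-D3(BJ)/def2-SVP in the gas phase. The climb on the way comes out as a 36.0 kcal/mol barrier in electronic energy above the reactant at its lowest located minimum at B3LYP-D3(BJ)/def2-TZVP//B3LYP-D3(BJ)/def2-SVP in the gas phase. The blind forecast of 42.0 kcal/mol for the barrier in electronic energy above the reactant at its lowest located minimum at B3LYP-D3(BJ)/def2-TZVP//B3LYP-D3(BJ)/def2-SVP in the gas phase came out 6.0 kcal/mol too high.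

Now the geometry of the two breaking bonds. For the carbon-carbon bond the optimised structures show C2-C4 at 1.52 Å at the reactant end of the path and C2-C4 at 1.72 Å at the transition state. The forecast of 2.20 Å for C2-C4 came out 0.48 Å too long. For the carbon-oxygen bond the same structures show C7-O8 at 1.43 Å at the reactant end of the path and C7-O8 at 2.25 Å at the transition state. The forecast of 2.02 Å for C7-O8 came out 0.23 Å too short.

How far has each bond come? The charges are IAO charges and the bond orders are of Wiberg's kind, in the IAO basis, at B3LYP-D3(BJ)/def2-SVP. The calculation has a C2-C4 bond order of 0.66 at the transition state and a C7-O8 bond order of 0.26. Around the ring the others show a C2-C3 bond order of 1.23, a C5-C7 bond order of 1.51 and an O8-C4 bond order of 1.51. The old ring double bond shows a C3-C5 bond order of 1.33. The charges at the two ends of the carbon-oxygen bond can be set side by side. The carbon end has a charge of -0.05 e on C7 at the reactant end of the path and a charge of -0.11 e on C7 at the transition state. The oxygen end has a charge of -0.33 e on O8 at the reactant end of the path and a charge of -0.44 e on O8 at the transition state. C2-C4 has covered 32% of the way to its product bond order, and C7-O8 has covered 73% of the way to its product bond order. Along the path C2-C4 lags behind C7-O8. Along the path the bonds change in one stage. The two breaking bonds have made 52% of their change in bond order on average at the transition state. The blind forecast that the transition state would be central holds: this is a central transition state. With the geometries unchanged, a better level, ωB97M-V/def2-TZVP, gives this step a barrier of 44.8 kcal/mol. ωB97M-V/def2-TZVP also gives this step a reaction energy of +2.5 kcal/mol, though there it is not clearly the better level. Whether the step is uphill or downhill therefore depends on the level.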